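`N=[C:2]=[CH2:5].[CH3:7][CH2:9][OH:6]`

Two bonds have to be made, C5-H7 and C2-O6, and two have to be broken, H7-C7 and O6-C9. The partners are `N=[C:2]=[CH2:5]`, a chain of nitrogen, C2 and the methylene end C5, and `[CH3:7][CH2:9][OH:6]`, in which the hydroxyl oxygen O6 stands on C9 and the hydrogen H7 on the neighbouring carbon C7. In the drawn products, C7-C9 rises to a double bond and is released as `C=C`. C5-C2 drops to a single bond in `[H]/N=[C:2](\[OH:6])[CH3:5]`, where C2 carries the hydroxyl group and C5 has become a methyl carbon. Written in full, the step is `N=[C:2]=[CH2:5].[CH3:7][CH2:9][OH:6]>>[CH2:7]=[CH2:9].[H]/N=[C:2](\[OH:6])[CH3:5]`.

At the saddle point the reacting atoms H7, C7, C9, O6, C2 and C5 form a ring of six atoms. All geometries discussed here, the saddle point's and those of the minima on both sides, were optimised at B3LYP-D3(BJ)/def2-SVP in the gas phase; every other level enters as a single point on them.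

What remains open from the drawings is a matter of energy. How high does the saddle point lie above the two separate molecules? What is the energy balance of exchanging these bonds? And how does each number depend on the level that is named with it?

As a convention, energies are given in electronic energy at B3LYP-D3(BJ)/def2-SVP in the gas phase, unless something else is named, and a barrier is counted from the separated molecules. The optimisation level itself yields a barrier of 49.0 kcal/mol in electronic energy above the separated molecules at B3LYP-D3(BJ)/def2-SVP in the gas phase. The balance of the step appears as a reaction energy in electronic energy between the separate, relaxed molecules of the two sides at B3LYP-D3(BJ)/def2-SVP in the gas phase that comes to -17.4 kcal/mol.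

The single points are now taken in turn. The one closest in name returns a barrier of 54.4 kcal/mol in electronic energy above the separated molecules at B3LYP/def2-SVP//B3LYP-D3(BJ)/def2-SVP in the gas phase. Between these two names, at B3LYP-D3(BJ)/def2-SVP, in electronic energy, the D3(BJ) dispersion term lowers the barrier, counted from the separated molecules, by 5.4 kcal/mol. The accompanying balance is a reaction energy in electronic energy between the separate, relaxed molecules of the two sides at B3LYP/def2-SVP//B3LYP-D3(BJ)/def2-SVP in the gas phase that comes to -17.0 kcal/mol.

Next come the two remaining levels, taken one by one. One of them affords a barrier of 57.1 kcal/mol in electronic energy above the separated molecules at M06-2X/def2-TZVP//B3LYP-D3(BJ)/def2-SVP in the gas phase. In terms of the shift, going from B3LYP-D3(BJ)/def2-SVP to M06-2X/def2-TZVP//B3LYP-D3(BJ)/def2-SVP, in electronic energy in the gas phase, raises the barrier, counted from the separated molecules, by 8.1 kcal/mol. For the products it provides a reaction energy in electronic energy between the separate, relaxed molecules of the two sides at M06-2X/def2-TZVP//B3LYP-D3(BJ)/def2-SVP in the gas phase that comes to -16.2 kcal/mol.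

The other level delivers a barrier of 55.8 kcal/mol in electronic energy above the separated molecules at ωB97M-V/def2-TZVP//B3LYP-D3(BJ)/def2-SVP in the gas phase, and alongside it stands a reaction energy in electronic energy between the separate, relaxed molecules of the two sides at ωB97M-V/def2-TZVP//B3LYP-D3(BJ)/def2-SVP in the gas phase that comes to -17.6 kcal/mol. Against the geometry's own level, going from B3LYP-D3(BJ)/def2-SVP to ωB97M-V/def2-TZVP//B3LYP-D3(BJ)/def2-SVP, in electronic energy in the gas phase, raises the barrier, counted from the separated molecules, by 6.8 kcal/mol.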